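`C=CC[N+:4](=[CH2:6])[O-:1].COC[CH:9]=[CH2:3]>>C=CC[N:4]1[CH2:6][CH2:3][C@H:9](COC)[O:1]1`

`C=CC[N+:4](=[CH2:6])[O-:1].C1CC1[CH:9]=[CH2:3]>>C=CC[N:4]1[CH2:6][CH2:3][C@@H:9](C2CC2)[O:1]1`

The two reactions shown share their class: either one, taken from left to right as drawn, is a 1,3-dipolar cycloaddition of a nitrone to an alkene.

The single change between the two structures is one group, a methoxymethyl group in the methoxymethyl member and a cyclopropyl group in the cyclopropyl member. On the left-hand side of each reaction stand two molecules. One is the nitrone common to both members: N4 carries an allyl group, a double bond to the methylene carbon C6 and a single bond to O1, with a positive formal charge on N4 and a negative one on O1. The other is a terminal alkene, with C3 as its methylene end and C9 as its substituted carbon. On the right-hand side stands one molecule, with a five-membered ring running N4, C6, C3, C9, O1. Two bonds are new there: C6-C3 and O1-C9. C6-N4 drops to a single bond, C3-C9 drops to a single bond, and the formal charges on N4 and O1 are gone. The changed group sits directly on C9 on each side, on an atom whose bonds change: on the left at an alkene carbon, on the right at the ring carbon bonded to O1.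

The four reaction energies are electronic energies, computed at B3LYP-D3(BJ)/def2-SVP; the same structures, those optimised in the gas phase, are used in both media; right-hand side less left-hand side, taken between the separate, relaxed molecules of the two sides: that is either member's reaction energy; reaction energies are ranked with their signs, the more negative being the lower, and not ranked at 1.0 kcal/mol or less apart. In the gas phase the reaction energy of the methoxymethyl member is -35.6 kcal/mol and that of the cyclopropyl member -31.9 kcal/mol; the two differ by 3.7 kcal/mol, with the methoxymethyl member the lower. For the reaction energy in a conductor-like polarizable continuum model of acetonitrile the calculation returns -32.4 kcal/mol for the methoxymethyl member and -29.0 kcal/mol for the cyclopropyl member: the methoxymethyl member is lower in reaction energy by 3.4 kcal/mol. The difference, the cyclopropyl member's reaction energy less the methoxymethyl member's, is itself a reaction energy: that of a formal exchange, the cyclopropyl member's reaction run forwards and the methoxymethyl member's run backwards. Between the gas phase and the conductor-like model of acetonitrile the shifts in reaction energy are +3.2 kcal/mol for the methoxymethyl member, +2.9 kcal/mol for the cyclopropyl member; the difference reads +3.7 kcal/mol in the gas phase and +3.4 kcal/mol in the conductor-like model of acetonitrile and so changes by 0.3 kcal/mol. The count for this class covers 286 pairs built from 353 reactions: this change of medium shifts a reaction energy by 3.9 kcal/mol and the difference within a pair by 0.7 kcal/mol, median sizes; in eight pairs out of ten the difference changes by at most 1.4 kcal/mol; of 195 pairs with a lower member in the gas phase, that member is still the lower in the conductor-like model of acetonitrile in 161, the other one in none, and the call is too close in 34; that count includes this pair. For one more pair from the class, the difference in the conductor-like model of acetonitrile can be put equal to the one in the gas phase, a rule that is off by 1.4 kcal/mol or less eight times out of ten; the lower member stays the lower in 161 of 195 pairs that can be ranked; one reaction energy alone shifts by 3.9 kcal/mol in the median, at least double the 0.7 kcal/mol of a difference; the accuracy of the continuum model is not what these counts test. The rule, applied to this pair, misses by 0.3 kcal/mol, within the 1.4 kcal/mol allowed; in the gas phase as in the conductor-like model of acetonitrile, the lower reaction energy belongs to the methoxymethyl member.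

How often such an estimate holds was counted on some computed cases of the class; for further cases it may hold less often.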